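`C/[CH:8]=[S+:2]/[O-:1].FC(F)(F)[C:3]1=[CH:4]CCCC1`

Let us look at the groups on the board. C3 carries a trifluoromethyl group and sits in a six-membered ring. C4, its neighbour in that ring, carries one hydrogen. C8 carries a methyl group and is bonded to S2, which holds O1. Here is the reaction as we draw it: `C/[CH:8]=[S+:2]/[O-:1].FC(F)(F)[C:3]1=[CH:4]CCCC1>>C[C@@H:8]1[S:2][O:1][C@@H:4]2CCCC[C@:3]12C(F)(F)F`.

As drawn, from left to right, this step is a 1,3-dipolar cycloaddition of a sulfine (a thiocarbonyl oxide) to an alkene.

The bonds C8-C3 and O1-C4 form, C8-S2 and C3-C4 each drop to a single bond, and a ring of five atoms closes.

How high should the climb be? The forecaster reasoned that the trifluoromethyl group on C3 would draw electron density out of the alkene and make it more receptive to C8. Against that, the forecaster judged that C3 would be a hard place to build the new bond to C8. The forecaster assumed that a sulfine would react sluggishly and that a trisubstituted alkene would add to the difficulty. It expected a barrier above those of simple activated dipoles.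

And the driving force? The forecaster reasoned that two new sigma bonds replacing two pi bonds would make the step release energy. It expected the weak sulfur-oxygen single bond and the quaternary centre at C3 to hold that release back. It concluded that the step should be moderately downhill.

Before we write any energy down, we agree that barriers are counted from the separated molecules; unless something else is named they are given in electronic energy, in the gas phase, at ωB97M-V/def2-TZVP//B3LYP-D3(BJ)/def2-SVP. The calculation finds a barrier of 21.5 kcal/mol in electronic energy above the separated molecules at ωB97M-V/def2-TZVP//B3LYP-D3(BJ)/def2-SVP in the gas phase for this step. The blind forecast of 22.0 kcal/mol for the barrier in electronic energy above the separated molecules at ωB97M-V/def2-TZVP//B3LYP-D3(BJ)/def2-SVP in the gas phase was 0.5 kcal/mol too high, which counts as a hit.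

Now, which kind of energy are we talking about? With zero-point energy included, we write a barrier of 23.0 kcal/mol in electronic energy with zero-point energy above the separated molecules at ωB97M-V/def2-TZVP//B3LYP-D3(BJ)/def2-SVP in the gas phase. The enthalpy of activation is the enthalpy of the saddle point minus that of the reactants, where enthalpy means electronic energy plus zero-point energy, thermal energy and the pressure-volume term. For our step we note a barrier of 22.3 kcal/mol in enthalpy above the separated molecules at ωB97M-V/def2-TZVP//B3LYP-D3(BJ)/def2-SVP in the gas phase. Next comes free energy, where the harmonic treatment gives a barrier of 36.7 kcal/mol in free energy (harmonic, 1 atm) above the separated molecules at ωB97M-V/def2-TZVP//B3LYP-D3(BJ)/def2-SVP in the gas phase. Treating the low modes after Grimme, we note a barrier of 37.0 kcal/mol in free energy (low modes after Grimme, 1 atm) above the separated molecules at ωB97M-V/def2-TZVP//B3LYP-D3(BJ)/def2-SVP in the gas phase. Moving to the other standard state, we reach a barrier of 34.8 kcal/mol in free energy (harmonic, 1 M) above the separated molecules at ωB97M-V/def2-TZVP//B3LYP-D3(BJ)/def2-SVP in the gas phase. The low-mode treatment at that standard state brings us to a barrier of 35.1 kcal/mol in free energy (low modes after Grimme, 1 M) above the separated molecules at ωB97M-V/def2-TZVP//B3LYP-D3(BJ)/def2-SVP in the gas phase.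

Where do we start counting? A second starting point gives a barrier of 27.6 kcal/mol in electronic energy above the complex of the two partners at ωB97M-V/def2-TZVP//B3LYP-D3(BJ)/def2-SVP in the gas phase. The free-energy count from there reads as a barrier of 32.2 kcal/mol in free energy (harmonic, 1 M) above the complex of the two partners at ωB97M-V/def2-TZVP//B3LYP-D3(BJ)/def2-SVP in the gas phase. Counted from the complex of the two partners the barrier in electronic energy at B3LYP-D3(BJ)/def2-SVP in the gas phase is 10.1 kcal/mol higher than counted from the separated molecules. Keep basis-set superposition in mind: with a double-zeta basis, partners that sit close use each other's basis functions, so the complex and the saddle point both come out a few kcal/mol too low relative to the separated molecules.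

Now, where does the step lead? The path has a reaction energy of -25.1 kcal/mol in electronic energy between the minima at the two ends of the path at ωB97M-V/def2-TZVP//B3LYP-D3(BJ)/def2-SVP in the gas phase. It also carries a reaction energy of -29.7 kcal/mol in electronic energy between the minima at the two ends of the path at B3LYP-D3(BJ)/def2-SVP in the gas phase. The two sides have a reaction energy of -31.9 kcal/mol in electronic energy between the separate, relaxed molecules of the two sides at ωB97M-V/def2-TZVP//B3LYP-D3(BJ)/def2-SVP in the gas phase. The blind forecast of -28.0 kcal/mol for the reaction energy in electronic energy between the separate, relaxed molecules of the two sides at ωB97M-V/def2-TZVP//B3LYP-D3(BJ)/def2-SVP in the gas phase was 3.9 kcal/mol too high.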